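`O=C(C(F)(F)F)[C:6]#[N+:1][S-:9].COC(=O)[C:3]#[C:8]C(F)(F)F`

Two bonds have to be made: C6-C3 and S9-C8. No bond is drawn as breaking. C6-N1 and C3-C8 are the other two bonds in play. Each is drawn triple on the left and sits in a ring on the right.

I write the step out in full: `O=C(C(F)(F)F)[C:6]#[N+:1][S-:9].COC(=O)[C:3]#[C:8]C(F)(F)F>>COC(=O)[c:3]1[c:6](C(=O)C(F)(F)F)[n:1][s:9][c:8]1C(F)(F)F`

The step drawn here, read from left to right, is a 1,3-dipolar cycloaddition of a nitrile sulfide to an alkyne.

I read the left side atom by atom. In the nitrile sulfide, C6 is triply bonded to N1, and N1 is bonded to S9. N1 carries the positive formal charge. S9 carries the negative one. C6 also bears the trifluoroacetyl group. In the alkyne, C3 and C8 are joined by the triple bond. C3 bears the ester group and C8 bears the trifluoromethyl group.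

Now the right side. The product has a five-membered ring. I walk around it: C3, C6, N1, S9, C8, and back to C3. Each of the three groups stays on its carbon. So the labels pair C6 with C3, and S9 with C8.

That settles what the structures can tell me. Three things are open. How high is the barrier? How do the two new bonds share the path? How much energy does the whole step give?

I fix my terms before any number. What follows is electronic energy at B3LYP-D3(BJ)/def2-SVP in the gas phase wherever nothing else is named, with each barrier counted from the complex of the two partners. The bond orders are of Wiberg's kind, in the IAO basis.

I start at the top of the climb. Where does the transition state lie? The transition state comes at 25% of the stretch of the path in which the bonds change. Judged by how far the bond changes have come, the transition state is early.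

How high is that saddle point? The calculation puts it at a 10.0 kcal/mol barrier in electronic energy above the complex of the two partners at B3LYP-D3(BJ)/def2-SVP in the gas phase. Beside it stands a 9.5 kcal/mol barrier in electronic energy above the complex of the two partners at ωB97M-V/def2-TZVP//B3LYP-D3(BJ)/def2-SVP in the gas phase.

Do C6-C3 and S9-C8 change together or one after the other? S9-C8 and C6-C3 are about equally far along at the transition state. C6-C3 reaches half of its change at 50% of the stretch of the path in which the bonds change, and S9-C8 reaches half of its change at 54% of that stretch.

How many stages does the path have? The path has a single stage.

I walk on along the path and keep my eye on C6-C3 and S9-C8. 50% into the stretch of the path in which the bonds change, the electronic energy at B3LYP-D3(BJ)/def2-SVP in the gas phase stands at 0.1 kcal/mol below the complex of the two partners; C6-C3 is 1.98 Å long (bond order 0.61), S9-C8 is 2.46 Å long (0.54).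

I stay with the same two bonds, S9-C8 and C6-C3, and move on to the last point I want. 99% into that stretch the energy stands at -56.4 kcal/mol; C6-C3 is 1.49 Å long (bond order 1.16), S9-C8 is 1.84 Å long (1.10).

The point at 99% of that stretch is not the path's end: its energy stands 21.7 kcal/mol above the minimum at the product end of the path. The calculation gives a -78.1 kcal/mol reaction energy in electronic energy between the minima at the two ends of the path at B3LYP-D3(BJ)/def2-SVP in the gas phase. B3LYP-D3(BJ)/def2-SVP puts this step's reaction energy too high: on the same geometries ωB97M-V/def2-TZVP gives -92.0 kcal/mol.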